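The forecaster looked at `COC(=O)[C@:7]12[C@@H](C)[C@H](SC)[C@H:9]([CH:8]=[CH:6]1)[O:3][C:1]2=O>>COC(=O)[C:7]1=[CH:6][CH:8]=[CH:9][C@@H](SC)[C@@H]1C.O=[C:1]=[O:3]` and thought of a bridged bicyclic lactone giving up carbon dioxide. The step drawn here, read from left to right, is a retro-Diels-Alder loss of carbon dioxide from the bicyclic adduct of a 2-pyrone and an alkene.

The six-membered carbocycle of the reactant holds C7, C6, C8, C9 and two further carbons, one bearing a methyl group and one a methylthio group. C7 is quaternary and carries the ester group. A bridge of C1 and O3 spans the ring from C7 to C9, and C1 also bears a carbonyl oxygen. The double bond of the ring lies between C6 and C8. Two bonds break, C7-C1 and C9-O3. In the drawn product C6-C8 drops to a single bond, C7-C6 rises to a double bond and C8-C9 rises to a double bond, so the ring ends up as a cyclohexadiene with the ester group on C7. O3-C1 rises to a double bond in the departing carbon dioxide.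

The forecaster reasoned that the gain of a conjugated diene and of so stable a small molecule should hold the barrier down. It thought the ester group should also stabilise the forming alkene. The forecaster expected the two breaking bonds to stay out of step. It reasoned that the developing p orbital on C7 would conjugate with the ester carbonyl and with the forming diene. The forecaster concluded that C7-C1 would run well ahead and would be stretched close to complete cleavage. C9-O3 was expected to lag, with a modest elongation and real bonding left. The forecaster inferred a value for the barrier and a length for each bond from these arguments. The forecaster judged the transition state central overall because one bond would be far along and the other would not.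

The calculation locates a saddle point with a single imaginary frequency of 483i cm-1. Starting with the carbon-carbon bond of the bridge, the optimised structures have C7-C1 at 1.54 Å at the reactant end of the path and C7-C1 at 1.79 Å at the transition state. The forecast of 2.30 Å for C7-C1 was 0.51 Å too long. The carbon-oxygen bond at the other end of the bridge comes next, with C9-O3 at 1.46 Å at the reactant end of the path and C9-O3 at 2.15 Å at the transition state. The forecast of 2.00 Å for C9-O3 was 0.15 Å too short, which counts as a hit.

The charges are IAO charges and the bond orders are of Wiberg's kind, in the IAO basis, at B3LYP-D3(BJ)/def2-SVP. For the two bridge bonds, the bond order of C9-O3 at the transition state, 0.27, is smaller than that of C7-C1, 0.59. Around the carbocycle the saddle point carries a bond order of 1.20 for C7-C6 at the transition state, a bond order of 1.36 for C8-C9 and a bond order of 1.51 for C6-C8. The departing fragment has a bond order of 1.50 for O3-C1. Its oxygen appears as O3 with a charge of -0.33 e at the reactant end of the path and O3 with a charge of -0.44 e at the transition state. Its carbon appears as C1 with a charge of 0.51 e at the reactant end of the path and C1 with a charge of 0.53 e at the transition state. Measured against the two ends of the path, C7-C1 has made 35% of its change in bond order, and C9-O3 has made 69% of its change in bond order. The forecast that C7-C1 would run well ahead of C9-O3 does not hold. On average the two breaking bonds stand at 52% of their change in bond order, alongside a synchronicity of 0.67 at the transition state. The blind forecast that the transition state would be central holds: the saddle point is central. C7-C1 makes up 60% of the stretching of the two breaking bonds in the imaginary mode. On the timing, along the path C7-C1 lags behind C9-O3, and along the path the bonds change in one stage.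

What remains is the height of the step. Unless something else is named, an energy here is an electronic energy at ωB97M-V/def2-TZVP on geometries from B3LYP-D3(BJ)/def2-SVP in the gas phase, and a barrier is counted from the minimum at the reactant end of the path. The path as a whole carries a -14.5 kcal/mol reaction energy in electronic energy between the minima at the two ends of the path at ωB97M-V/def2-TZVP//B3LYP-D3(BJ)/def2-SVP in the gas phase. On the geometries optimised at B3LYP-D3(BJ)/def2-SVP, the saddle point's and those of the minima on both sides, the barrier in electronic energy above the minimum at the reactant end of the path in the gas phase comes to 25.7 kcal/mol at B3LYP-D3(BJ)/def2-SVP, 23.4 kcal/mol at B3LYP-D3(BJ)/def2-TZVP, 29.2 kcal/mol at PBE0-D3(BJ)/def2-TZVP, 30.4 kcal/mol at ωB97X-D/6-311+G(d,p) and 32.9 kcal/mol at ωB97M-V/def2-TZVP. The blind forecast of 28.0 kcal/mol for the barrier in electronic energy above the minimum at the reactant end of the path at ωB97M-V/def2-TZVP//B3LYP-D3(BJ)/def2-SVP in the gas phase was 4.9 kcal/mol too low.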